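How can one saddle point have several barriers, and which one do I quote for this step?

Start with the bonds that have to change, and read them off the reaction as drawn: `COc1ccc([C-:8]([CH:6]=[CH2:5])[N+:1]#[C:3]C)cc1>>COc1ccc([C:8]2=[CH:6][CH2:5][C:3](C)=[N:1]2)cc1`. One bond forms, C3-C5, and none breaks outright. C6-C5 drops to a single bond and C8-C6 rises to a double bond. C3-N1 goes from a triple bond on the left to a double bond on the right. Follow the chain C5, C6, C8, N1, C3 and you see that the new bond joins its two ends. C5 is the methylene end of the vinyl group, and C3 carries the methyl group. The formal charges on C8 and N1 on the left are gone on the right, and the product carries a five-membered ring.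

The step drawn here, read from left to right, is a 1,5-electrocyclisation of a C-vinyl nitrile ylide.

Now your question can be put more exactly. How high is the saddle point between these two structures? And how does that figure change when the geometries stay put and only the method of the energy is changed?

We need a convention before any figure: energies are given in electronic energy at ωB97M-V/def2-TZVP//B3LYP-D3(BJ)/def2-SVP in the gas phase, unless something else is named, and a barrier is counted from the reactant at its lowest located minimum. On that footing, the calculation arrives at an 8.8 kcal/mol barrier in electronic energy above the reactant at its lowest located minimum at ωB97M-V/def2-TZVP//B3LYP-D3(BJ)/def2-SVP in the gas phase.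

That is one answer for one saddle point. Now keep the same structures and go through the other levels: the barrier in electronic energy above the reactant at its lowest located minimum in the gas phase, always with the saddle point and the minima on both sides as optimised at B3LYP-D3(BJ)/def2-SVP, comes to 11.3 kcal/mol at B3LYP-D3(BJ)/def2-SVP, 10.8 kcal/mol at B3LYP/6-31G(d), 10.0 kcal/mol at B3LYP-D3(BJ)/6-31G(d) and 8.8 kcal/mol at ωB97M-V/def2-TZVP.

Next, compare two of these with the level that supplied the geometries. Set against B3LYP-D3(BJ)/def2-SVP, B3LYP/6-31G(d)//B3LYP-D3(BJ)/def2-SVP moves the barrier, counted from the reactant at its lowest located minimum, by 0.5 kcal/mol, which counts as about the same, both in electronic energy in the gas phase. Set against B3LYP-D3(BJ)/def2-SVP, B3LYP-D3(BJ)/6-31G(d)//B3LYP-D3(BJ)/def2-SVP lowers the barrier, counted from the reactant at its lowest located minimum, by 1.3 kcal/mol, both in electronic energy in the gas phase.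

So quote the figure together with its level, its zero and its kind of energy, because those belong to the barrier as much as the saddle point does.

Last, look at where the step leads, the closed ring on the right.

The step ends with a reaction energy in electronic energy between the minima at the two ends of the path at ωB97M-V/def2-TZVP//B3LYP-D3(BJ)/def2-SVP in the gas phase that comes to -52.3 kcal/mol.

It also shows a reaction energy in electronic energy between the minima at the two ends of the path at B3LYP-D3(BJ)/def2-SVP in the gas phase that comes to -43.4 kcal/mol.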